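What is the barrier of `CO[C:6]([CH2:2][C@@H:3](C)[CH:9]=[CH2:5])=[CH2:1]>>CO[C:6](=[CH2:2])[CH2:1][CH2:5]/[CH:9]=[CH:3]\C`, and how far does that number differ from one level of theory to another?

Start with the bonds that have to be made and broken: C5-C1 forms and C3-C2 breaks. Read the reactant along its chain. C1 is the methylene end of the double bond to C6, and C6 carries the methoxy group. C2 links C6 to C3, C3 carries the methyl group, and C9 joins C3 to C5, the methylene end of the second double bond. The drawn product shows what else has to happen. C6-C1 drops to a single bond. C5-C9 drops to a single bond. C2-C6 rises to a double bond. C9-C3 rises to a double bond. The methoxy group stays on C6 and the methyl group stays on C3.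

As drawn, from left to right, this step is a Cope rearrangement.

At the saddle point, the reacting atoms form a ring of six atoms, in the chair shape. That saddle point and the minima on both sides were optimised at B3LYP-D3(BJ)/def2-SVP, and each other level is a single point on those structures. So the open questions are these: how high is the barrier at the level of the geometry, what do the other levels give, and what happens to the reaction energy?

Here the level is B3LYP-D3(BJ)/def2-SVP in the gas phase, energies are told in electronic energy and a barrier is measured from the reactant at its lowest located minimum, save where something else is named. For this step the calculation has a 36.5 kcal/mol barrier above the reactant at its lowest located minimum, in electronic energy at B3LYP-D3(BJ)/def2-SVP in the gas phase.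

Now take the single points, starting with one functional and two basis sets. The first of them comes to a 39.2 kcal/mol barrier above the reactant at its lowest located minimum, in electronic energy at B3LYP/6-31G(d)//B3LYP-D3(BJ)/def2-SVP in the gas phase. With the other basis set there is a 39.9 kcal/mol barrier above the reactant at its lowest located minimum, in electronic energy at B3LYP/def2-SVP//B3LYP-D3(BJ)/def2-SVP in the gas phase. Changing the functional brings a 42.8 kcal/mol barrier above the reactant at its lowest located minimum, in electronic energy at ωB97X-D/def2-SVP//B3LYP-D3(BJ)/def2-SVP in the gas phase. The remaining basis set brings a 43.3 kcal/mol barrier above the reactant at its lowest located minimum, in electronic energy at ωB97X-D/def2-TZVP//B3LYP-D3(BJ)/def2-SVP in the gas phase.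

Now the energy of the whole step. The level of the geometry has a reaction energy of -0.8 kcal/mol between the reactant and the product, each at its lowest located minimum, in electronic energy at B3LYP-D3(BJ)/def2-SVP in the gas phase. The first single point has a reaction energy of -2.5 kcal/mol between the reactant and the product, each at its lowest located minimum, in electronic energy at B3LYP/6-31G(d)//B3LYP-D3(BJ)/def2-SVP in the gas phase. The next one has a reaction energy of -2.4 kcal/mol between the reactant and the product, each at its lowest located minimum, in electronic energy at B3LYP/def2-SVP//B3LYP-D3(BJ)/def2-SVP in the gas phase. After it stands a reaction energy of -0.6 kcal/mol between the reactant and the product, each at its lowest located minimum, in electronic energy at ωB97X-D/def2-SVP//B3LYP-D3(BJ)/def2-SVP in the gas phase. The remaining one has a reaction energy of -0.5 kcal/mol between the reactant and the product, each at its lowest located minimum, in electronic energy at ωB97X-D/def2-TZVP//B3LYP-D3(BJ)/def2-SVP in the gas phase.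

You also asked how far the barriers differ, so set each one against the level of the geometry, in the same order. Set against B3LYP-D3(BJ)/def2-SVP, B3LYP/6-31G(d)//B3LYP-D3(BJ)/def2-SVP raises the barrier, counted from the reactant at its lowest located minimum, by 2.7 kcal/mol; both barriers are in electronic energy in the gas phase. For the dispersion term by itself, at B3LYP-D3(BJ)/def2-SVP, in electronic energy, the D3(BJ) dispersion term lowers the barrier, counted from the reactant at its lowest located minimum, by 3.4 kcal/mol. With the second functional, set against B3LYP-D3(BJ)/def2-SVP, ωB97X-D/def2-SVP//B3LYP-D3(BJ)/def2-SVP raises the barrier, counted from the reactant at its lowest located minimum, by 6.3 kcal/mol; both barriers are in electronic energy in the gas phase. And with its other basis set, set against B3LYP-D3(BJ)/def2-SVP, ωB97X-D/def2-TZVP//B3LYP-D3(BJ)/def2-SVP raises the barrier, counted from the reactant at its lowest located minimum, by 6.8 kcal/mol; both barriers are in electronic energy in the gas phase.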